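Look first at what sits on the reacting atoms. In `CC(=O)[CH:3]=[N+:1]=[N-:6]` the diazo carbon C3 carries an acetyl group and one hydrogen, and N1 and N6 continue the chain. In `C[C:7](C1CC1)=[CH2:9]` the alkene carbon C7 carries a methyl group and a cyclopropyl ring, while C9 is a plain methylene end. Which bonds must appear? C3-C7 forms and N6-C9 forms, so a five-membered ring closes in `CC(=O)[C@@H]1N=NC[C@@]1(C)C1CC1`; the reacting atoms form a ring of five atoms at the transition state, with the acetyl carbonyl group turned s-trans to the C3-N1 double bond.

What would you expect with no computer at hand? The forecaster reasoned that the acetyl group conjugates with C3 and makes the dipole a weaker nucleophile. It reasoned that this conjugation goes when C3 becomes tetrahedral, so the barrier should go up and the energy release should be somewhat reduced. The forecaster thought that the cyclopropyl ring feeds some electron density into the alkene, but that making a quaternary carbon at C7 would hamper the approach of C3. The s-trans arrangement was expected to add a small increment. The forecaster argued that trading a pi bond and the bonding of the dipole for two sigma bonds should release plenty of energy.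

Now you need a convention: the level is ωB97M-V/def2-TZVP//B3LYP-D3(BJ)/def2-SVP in the gas phase and the energies are given in electronic energy, unless something else is named; a barrier is counted from the separated molecules. For this saddle point the calculation finds a 21.4 kcal/mol barrier in electronic energy above the separated molecules at ωB97M-V/def2-TZVP//B3LYP-D3(BJ)/def2-SVP in the gas phase. On the height of the climb, the blind forecast of 23.0 kcal/mol for the barrier in electronic energy above the separated molecules at ωB97M-V/def2-TZVP//B3LYP-D3(BJ)/def2-SVP in the gas phase lies 1.6 kcal/mol over the calculated value and counts as a hit. The product side comes out with a reaction energy of -29.4 kcal/mol in electronic energy between the separate, relaxed molecules of the two sides at ωB97M-V/def2-TZVP//B3LYP-D3(BJ)/def2-SVP in the gas phase. The blind forecast of -32.0 kcal/mol for the reaction energy in electronic energy between the separate, relaxed molecules of the two sides at ωB97M-V/def2-TZVP//B3LYP-D3(BJ)/def2-SVP in the gas phase lies 2.6 kcal/mol under the calculated value.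

Is that the only number you may call the barrier? Zero-point energy is the vibrational energy that a molecule keeps even in its lowest state. With it included you have a 22.9 kcal/mol barrier in electronic energy with zero-point energy above the separated molecules at ωB97M-V/def2-TZVP//B3LYP-D3(BJ)/def2-SVP in the gas phase. Next in line stands a 22.1 kcal/mol barrier in enthalpy above the separated molecules at ωB97M-V/def2-TZVP//B3LYP-D3(BJ)/def2-SVP in the gas phase. Then comes a 37.2 kcal/mol barrier in free energy (harmonic, 1 atm) above the separated molecules at ωB97M-V/def2-TZVP//B3LYP-D3(BJ)/def2-SVP in the gas phase. Treating the low modes differently yields a 37.1 kcal/mol barrier in free energy (low modes after Grimme, 1 atm) above the separated molecules at ωB97M-V/def2-TZVP//B3LYP-D3(BJ)/def2-SVP in the gas phase. At the other standard state you quote a 35.3 kcal/mol barrier in free energy (harmonic, 1 M) above the separated molecules at ωB97M-V/def2-TZVP//B3LYP-D3(BJ)/def2-SVP in the gas phase.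

What do other levels say on the same geometries? Side by side, with the saddle point and the minima on both sides kept as optimised at B3LYP-D3(BJ)/def2-SVP, the barrier in electronic energy above the separated molecules in the gas phase comes to 16.5 kcal/mol at B3LYP-D3(BJ)/def2-SVP, 20.9 kcal/mol at ωB97X-D/6-311+G(d,p), 19.5 kcal/mol at ωB97X-D/def2-SVP, 23.7 kcal/mol at ωB97X-D/def2-TZVP and 21.4 kcal/mol at ωB97M-V/def2-TZVP. Finally the media: going from the gas phase to the SMD (solvation model based on density) continuum model of toluene at B3LYP-D3(BJ)/def2-SVP, in electronic energy, raises the barrier, counted from the separated molecules, by 1.5 kcal/mol, and going from the gas phase to the SMD (solvation model based on density) continuum model of acetonitrile at B3LYP-D3(BJ)/def2-SVP, in electronic energy, raises the barrier, counted from the separated molecules, by 2.0 kcal/mol.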